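Open to view in this case were the structures alone, the step as drawn: `COc1ccccc1[C:8]1=[CH:7][C@@H:4]([SiH3:1])[CH:6]=[CH:9]1>>COc1ccccc1[C:8]1=[CH:9][C@H:6]([SiH3:1])[CH:4]=[CH:7]1`. The numbers of the calculation lay out of view: no barrier, no length and no charge. The drawing shows a five-membered carbon ring on both sides, and C8 bears the methoxyphenyl group on both sides. In the reactant C4 is the saturated ring carbon and carries the silyl group, while double bonds join C8 to C7 and C6 to C9. In the product the silyl group stands on C6, and the double bonds join C8 to C9 and C4 to C7. So Si1-C4 breaks and Si1-C6 forms, C4-C7 and C9-C8 rise to double bonds, and C6-C9 and C8-C7 drop to single bonds.

The step drawn here, read from left to right, is a [1,5]-sigmatropic shift of a silyl group around a cyclopentadiene ring.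

The forecaster reasoned that the two minima would be of one type and close in energy. It reasoned that the transition state should then be close to symmetric, with the silicon bridging C4 and C6. The forecaster pictured each of the two partial bonds stretched beyond a normal single bond. Si1-C6 was thought to be at most marginally longer than Si1-C4. The forecaster argued that silicon would suit a bridging position through its size, polarizability and electropositive character. It thought that the long and relatively weak silicon-carbon bond should ease the shift. The aryl group on C8 was thought to be too remote to change this picture. The forecaster concluded that the shift should come easily. It inferred that the transition state would sit centrally along the path since reactant and product should be nearly equivalent.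

On the side of the calculation, energies are given in free energy (harmonic, 1 atm) at ωB97M-V/def2-TZVP//B3LYP-D3(BJ)/def2-SVP in the gas phase, unless something else is named, and a barrier is counted from the reactant at its lowest located minimum. The path runs in one stage. For the step as a whole the calculation has a 0.1 kcal/mol reaction energy in free energy (harmonic, 1 atm) between the separate, relaxed molecules of the two sides at ωB97M-V/def2-TZVP//B3LYP-D3(BJ)/def2-SVP in the gas phase. The next question is the height of the climb from the reactant. On the geometries optimised at B3LYP-D3(BJ)/def2-SVP, the saddle point's and those of the minima on both sides, the barrier in free energy (harmonic, 1 atm) above the reactant at its lowest located minimum in the gas phase comes to 15.0 kcal/mol at B3LYP-D3(BJ)/def2-SVP, 14.9 kcal/mol at B3LYP-D3(BJ)/def2-TZVP, 13.0 kcal/mol at M06-2X/6-311+G(d,p), 14.1 kcal/mol at ωB97X-D/def2-TZVP and 13.2 kcal/mol at ωB97M-V/def2-TZVP. The blind forecast of 14.0 kcal/mol for the barrier in free energy (harmonic, 1 atm) above the reactant at its lowest located minimum at ωB97M-V/def2-TZVP//B3LYP-D3(BJ)/def2-SVP in the gas phase came out 0.8 kcal/mol too high, which counts as a hit.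

The geometry comes next, starting from the two silicon-carbon bonds at the ends of the path. The minima have Si1-C4 at 1.92 Å at the reactant end of the path and Si1-C6 at 1.92 Å at the product end of the path. The optimised saddle point places Si1-C6 at 2.15 Å at the transition state. The forecast of 2.26 Å for Si1-C6 came out 0.11 Å too long, which counts as a hit. The other silicon-carbon bond appears there as Si1-C4 at 2.16 Å. The forecast of 2.24 Å for Si1-C4 came out 0.08 Å too long, which counts as a hit. Si1-C6 at the transition state, 2.15 Å, and Si1-C4, 2.16 Å, are about the same.

How far have the bonds come at that point? For this question, by bond order is meant the Wiberg bond order in the IAO basis, by charge the IAO charge, at B3LYP-D3(BJ)/def2-SVP. The saddle point carries Si1-C6 with a bond order of 0.43 at the transition state and Si1-C4 with a bond order of 0.43. Around the ring it has C4-C7 with a bond order of 1.35 and C6-C9 with a bond order of 1.35. The remaining two ring bonds appear as C9-C8 with a bond order of 1.39 and C8-C7 with a bond order of 1.39.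

The three atoms at the centre of the shift can be followed by their charges. The reactant has Si1 with a charge of 0.65 e at the reactant end of the path, C4 with a charge of -0.35 e and C6 with a charge of -0.16 e. The saddle point has Si1 with a charge of 0.68 e at the transition state, C4 with a charge of -0.24 e and C6 with a charge of -0.25 e.

There remains the position of the saddle point along the path. Si1-C6 stands at 50% of its change in bond order, and Si1-C4 stands at 50% of its change in bond order. The calculation also assigns the step a synchronicity of 1.00 at the transition state. The blind forecast that the transition state would be central holds: the transition state is central.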